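`CC(C)/[CH:7]=[S+:8]/[O-:3].CS[C:1](C)=[CH2:5]`

The ring to keep in view has five atoms: C7, S8, O3, C5 and C1. The step as drawn is `CC(C)/[CH:7]=[S+:8]/[O-:3].CS[C:1](C)=[CH2:5]>>CS[C@:1]1(C)[C@@H:7](C(C)C)[S:8][O:3][CH2:5]1`. On the left, C7 carries the isopropyl group and a double bond to S8, and S8 carries O3, with a formal plus charge on S8 and a formal minus charge on O3. The alkene has a methyl group and a methylthio group on C1 and a bare methylene end at C5. Two bonds form, C7-C1 and O3-C5, and these close the ring. C7-S8 drops to a single bond, and C1-C5 drops to a single bond.

The step drawn here, read from left to right, is a 1,3-dipolar cycloaddition of a sulfine (a thiocarbonyl oxide) to an alkene. This sulfine has two forms, and this step starts from the one with the larger group on carbon across from the oxygen; its barrier and reaction energy count from that form alone.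

What do I want to pin down here? How high is this step, and what does "the barrier" mean for one and the same saddle point? Which kind of energy is being quoted, and from which zero is it counted?

Plain case first: energies are given in electronic energy at ωB97M-V/def2-TZVP//B3LYP-D3(BJ)/def2-SVP in the gas phase and a barrier is counted from the separated molecules, unless something else is named. This saddle point has a barrier that comes to 22.1 kcal/mol above the separated molecules, in electronic energy at ωB97M-V/def2-TZVP//B3LYP-D3(BJ)/def2-SVP in the gas phase.

Now the kinds of energy, one at a time, starting from that bare electronic number. Zero-point energy is the vibrational energy that every molecule keeps even in its ground state. With that term included, the saddle point carries a barrier that comes to 23.4 kcal/mol above the separated molecules, in electronic energy with zero-point energy at ωB97M-V/def2-TZVP//B3LYP-D3(BJ)/def2-SVP in the gas phase. Thermal terms come in next, and enthalpy gives a barrier that comes to 22.9 kcal/mol above the separated molecules, in enthalpy at ωB97M-V/def2-TZVP//B3LYP-D3(BJ)/def2-SVP in the gas phase. Free energy comes after that, and there the saddle point has a barrier that comes to 36.9 kcal/mol above the separated molecules, in free energy (harmonic, 1 atm) at ωB97M-V/def2-TZVP//B3LYP-D3(BJ)/def2-SVP in the gas phase. For the shift itself, the barrier, counted from the separated molecules, rises by 14.8 kcal/mol when free energy (harmonic, 1 atm) takes the place of electronic energy at B3LYP-D3(BJ)/def2-SVP in the gas phase. The low modes have a second treatment, which leads to a barrier that comes to 37.4 kcal/mol above the separated molecules, in free energy (low modes after Grimme, 1 atm) at ωB97M-V/def2-TZVP//B3LYP-D3(BJ)/def2-SVP in the gas phase. Changing the standard state gives a barrier that comes to 35.0 kcal/mol above the separated molecules, in free energy (harmonic, 1 M) at ωB97M-V/def2-TZVP//B3LYP-D3(BJ)/def2-SVP in the gas phase. The same change with the second low-mode treatment gives a barrier that comes to 35.5 kcal/mol above the separated molecules, in free energy (low modes after Grimme, 1 M) at ωB97M-V/def2-TZVP//B3LYP-D3(BJ)/def2-SVP in the gas phase.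

From where is the climb counted? Everything so far starts from the separated molecules. The other zero gives a barrier that comes to 27.0 kcal/mol above the complex of the two partners, in electronic energy at ωB97M-V/def2-TZVP//B3LYP-D3(BJ)/def2-SVP in the gas phase. In free energy, the same count gives a barrier that comes to 30.5 kcal/mol above the complex of the two partners, in free energy (harmonic, 1 atm) at ωB97M-V/def2-TZVP//B3LYP-D3(BJ)/def2-SVP in the gas phase. How far apart do the two zeros lie? Counted from the complex of the two partners the barrier in electronic energy at B3LYP-D3(BJ)/def2-SVP in the gas phase is 8.6 kcal/mol higher than counted from the separated molecules. The depth of the complex is no sharp number here: in a double-zeta basis close partners borrow each other's basis functions, and that lowers both the complex and the transition state by a few kcal/mol against the separated molecules.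

Where does the step lead? The path has a reaction energy of -28.8 kcal/mol between the minima at the two ends of the path, in electronic energy at B3LYP-D3(BJ)/def2-SVP in the gas phase. The step has a reaction energy of -24.1 kcal/mol between the minima at the two ends of the path, in electronic energy at ωB97M-V/def2-TZVP//B3LYP-D3(BJ)/def2-SVP in the gas phase.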